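In `C/[N:2]=[CH:3]/[O:9][c:7]1ccc(-c2ccccc2)cn1>>C[N:2]([CH:3]=[O:9])[c:7]1ccc(-c2ccccc2)cn1` the bond to make is C7-N2 and the bond to break is C7-O9. Two further bonds change with them: O9-C3 rises to a double bond, and C3-N2 drops to a single bond.

The step drawn here, read from left to right, is a Chapman rearrangement.

What is the starting molecule? The reactant `C/[N:2]=[CH:3]/[O:9][c:7]1ccc(-c2ccccc2)cn1` is an imidate. Its C3 carries one hydrogen, has a double bond to N2 and a single bond to O9. N2 carries a methyl group. O9 links C3 to C7, and C7 is a carbon of a six-membered pyridine ring. Read along the chain, the reacting atoms run C7, O9, C3, N2, and the two ends of that chain are the atoms of the new bond.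

What sits on and next to C7? One ring neighbour of C7 is the ring nitrogen. The other is a ring carbon bearing one hydrogen. C7 has no hydrogen of its own. On the ring carbon opposite C7 sits a phenyl group, a second six-membered ring.

What is the product? In `C[N:2]([CH:3]=[O:9])[c:7]1ccc(-c2ccccc2)cn1` N2 is an amide nitrogen bearing three carbon groups: the methyl group, the pyridine ring through C7, and C3. C3 is now a formyl carbon, with its hydrogen and a double bond to O9.

What has moved, and what stays in place? The pyridine ring, with its phenyl group, has passed from O9 to N2, and C7 is the ring atom that changes partner. The methyl group stays on N2, and the hydrogen stays on C3. Reactant and product are isomers, drawn with the same atoms and with no formal charge on either side. The reacting atoms are C7, O9, C3 and N2, and the phenyl group stands three ring bonds from C7.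

Counted from the minimum at the reactant end of the path, the energies are electronic, at B3LYP-D3(BJ)/def2-SVP in the gas phase; how far a bond has come is measured by the share made of its change in Wiberg bond order from end to end of the path. 39.9 kcal/mol up to the saddle point, -23.9 kcal/mol from end to end of the path. At the saddle point C7-N2 measures 1.84 Å (bond order 0.49) and C7-O9 measures 1.72 Å (bond order 0.54).

At the saddle point the two forming and breaking bonds have come 46% of their way on the mean; its class, 111 steps computed alike, has a median of 46%, with eight of ten from 45% to 47%: this step lies at that median. Of these steps the half with a reaction energy of -18.7 kcal/mol or under has its saddle points at a median of 46%, the other half at 46%: within a point of each other: in this class the two halves do not part; this step is of the more downhill half. Three classes computed alike, in the order of their median reaction energies, each with that median and with the median of how far the bonds have come at its saddle points: an allylboration of an aldehyde, 88 steps: -35.9 kcal/mol, 38%; this step's class, 111 steps: -18.7 kcal/mol, 46%; an ester pyrolysis (syn elimination of an acid from a carboxylic or carbonic ester), 68 steps: +9.2 kcal/mol, 53%. A next step of this step's class has one point to allow for around the class's median: eight of ten or more of its steps keep within that.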